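`[CH:7]#[N+:5][NH-:2].CC(C)N1C(=O)[CH:4]=[CH:8]C1=O`

Look at the two drawings with me. In each you have the small partner `[CH:7]#[N+:5][NH-:2]` and a five-membered ring that holds a double bond between C4 and C8. Each of those two carbons has a carbonyl carbon as its neighbour, and both carbonyl carbons are bonded to the ring nitrogen. What differs? Only the group on that nitrogen: isopropyl in `CC(C)N1C(=O)[CH:4]=[CH:8]C1=O`, (methoxycarbonyl)methyl in `COC(=O)CN1C(=O)[CH:4]=[CH:8]C1=O`. The nitrogen stands two bonds from C4 and two from C8. The change sits on neither a reacting atom nor a neighbour of one. Which bonds must change? C7-C4 forms and N2-C8 forms. A second ring of five atoms closes onto the first. C4-C8 drops to a single bond, and C7-N5 drops from a triple to a double bond.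

What would you expect from the structures alone? The forecaster reasoned that the barrier would depend mainly on how electron-poor the double bond was. The ester-bearing group should draw density away through the ring nitrogen and should leave the double bond slightly more electrophilic. The isopropyl group should push density the other way and should marginally raise the barrier. Across that many bonds the effect should be small. The forecaster concluded that the (methoxycarbonyl)methyl member would have the marginally lower barrier and that the two would be effectively the same.

Barriers are counted from the separated molecules; unless something else is named they are given in electronic energy, in the gas phase, at ωB97M-V/def2-TZVP//B3LYP-D3(BJ)/def2-SVP. On the size of the effect, the blind forecast of 0.5 kcal/mol for the gap between the two barriers in electronic energy above the separated molecules at ωB97M-V/def2-TZVP//B3LYP-D3(BJ)/def2-SVP in the gas phase came out 2.8 kcal/mol too small. The blind forecast that the two barriers would come out about the same does not hold: the barrier in electronic energy above the separated molecules at ωB97M-V/def2-TZVP//B3LYP-D3(BJ)/def2-SVP in the gas phase for the isopropyl member, 0.0 kcal/mol, is higher than that for the (methoxycarbonyl)methyl member, -3.3 kcal/mol.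

Where does that leave the two members? The barrier in electronic energy above the separated molecules at ωB97M-V/def2-TZVP//B3LYP-D3(BJ)/def2-SVP in the gas phase of the (methoxycarbonyl)methyl member lies 3.3 kcal/mol below that of the isopropyl member. And with the method that optimised the geometries? The barrier in electronic energy above the separated molecules at B3LYP-D3(BJ)/def2-SVP in the gas phase for the (methoxycarbonyl)methyl member, -8.0 kcal/mol, is lower than that for the isopropyl member, -3.4 kcal/mol.

Now you can turn to the transition states, with one convention in hand: the bond orders are of Wiberg's kind, in the IAO basis, at B3LYP-D3(BJ)/def2-SVP. The transition state is early in both members. Take C7-C4: C7-C4 at the transition state of the (methoxycarbonyl)methyl member, 2.24 Å, is shorter than that bond at the transition state of the isopropyl member, 2.33 Å. Now N2-C8: N2-C8 at the transition state of the isopropyl member, 2.38 Å, is shorter than that bond at the transition state of the (methoxycarbonyl)methyl member, 2.43 Å. Compare the two bonds inside one member: C7-C4 and N2-C8 are about equally far along at the transition state of the isopropyl member. The two members are about the same in the share of its change in bond order that C7-C4 has made and the share of its change in bond order that N2-C8 has made, all at the transition state.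

Where does the step end? The reaction energy in electronic energy between the separate, relaxed molecules of the two sides at ωB97M-V/def2-TZVP//B3LYP-D3(BJ)/def2-SVP in the gas phase for the isopropyl member, -70.9 kcal/mol, and that for the (methoxycarbonyl)methyl member, -70.8 kcal/mol, are about the same.

Does the barrier go along with the C7-C4 distance at the transition state here?

In this pair the lower barrier in electronic energy above the separated molecules at ωB97M-V/def2-TZVP//B3LYP-D3(BJ)/def2-SVP in the gas phase goes with the shorter C7-C4 distance at the transition state.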